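`C/[N:9]=[N+:4](\C)[N-:2]c1cccc(F)c1.Cl[C:7]#[CH:3]`

Look at the two structures and you find one change: the aryl group on N2 is 3-fluorophenyl in `C/[N:9]=[N+:4](\C)[N-:2]c1cccc(F)c1` and pentafluorophenyl in `C/[N:9]=[N+:4](\C)[N-:2]c1c(F)c(F)c(F)c(F)c1F`. Both meet the same partner, `C#CCl`, and the methyl groups on N4 and N9 stay as they are. Follow the labels through `C/[N:9]=[N+:4](\C)[N-:2]c1cccc(F)c1.Cl[C:7]#[CH:3]>>C[N:9]1[N:4](C)[N:2](c2cccc(F)c2)[C:7](Cl)=[CH:3]1`. Where does the changed group sit? Directly on a reacting atom: N2 is one of the two nitrogens that take a new bond. N2-C7 forms at one end of the triple bond and N9-C3 at the other, so a ring of five atoms closes. That leaves you with open questions. How high is the barrier in each member? What length does each new bond have at the transition state? How far have the bonds come there, and how evenly? Where does the step end?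

For everything that comes, the level is ωB97M-V/def2-TZVP//B3LYP-D3(BJ)/def2-SVP in the gas phase and the energies are given in electronic energy, unless something else is named; a barrier is counted from the separated molecules. With that settled, what does the change in the group do? In the calculation, going from the pentafluorophenyl member to the 3-fluorophenyl member lowers the barrier in electronic energy above the separated molecules at ωB97M-V/def2-TZVP//B3LYP-D3(BJ)/def2-SVP in the gas phase by 3.6 kcal/mol, from 19.3 kcal/mol to 15.7 kcal/mol.

Now open each transition state. The changed group stands on N2. The bond to ask about now is N2-C7. What does it measure in each member? N2-C7 at the transition state of the pentafluorophenyl member, 2.48 Å, is longer than that bond at the transition state of the 3-fluorophenyl member, 2.31 Å. Then take the other new bond: N9-C3 at the transition state of the 3-fluorophenyl member, 2.05 Å, is longer than that bond at the transition state of the pentafluorophenyl member, 1.98 Å.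

Lengths are one measure, and bond orders are another: the bond orders are of Wiberg's kind, in the IAO basis, at B3LYP-D3(BJ)/def2-SVP. How far have the two new bonds come? The mean share of their change in bond order that the two forming bonds have made at the transition state of the pentafluorophenyl member, 30%, and that at the transition state of the 3-fluorophenyl member, 29%, are about the same. And where on the path does that put the saddle point? The transition state is early in both members. How evenly do the two change? The synchronicity at the transition state of the 3-fluorophenyl member, 0.83, is larger than that at the transition state of the pentafluorophenyl member, 0.70.

Where does the step end, once the ring is closed? For the finished ring, the calculation finds that the reaction energy in electronic energy between the separate, relaxed molecules of the two sides at ωB97M-V/def2-TZVP//B3LYP-D3(BJ)/def2-SVP in the gas phase for the pentafluorophenyl member, -58.0 kcal/mol, is higher than that for the 3-fluorophenyl member, -60.9 kcal/mol. Back to the barriers for comparison: the barrier in electronic energy above the separated molecules at B3LYP-D3(BJ)/def2-SVP in the gas phase for the pentafluorophenyl member, 12.5 kcal/mol, and that for the 3-fluorophenyl member, 11.7 kcal/mol, are about the same.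

Does the N2-C7 distance go along with the barrier in this pair? In this pair the lower barrier in electronic energy above the separated molecules at ωB97M-V/def2-TZVP//B3LYP-D3(BJ)/def2-SVP in the gas phase goes with the shorter N2-C7 distance at the transition state.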